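Question: in the step `N#[C:5]/[C:9](N)=[CH:1]\[OH:3]>>N[C:9]#[CH:1].N#[C:5][OH:3]`, which bonds change, and between which atoms?

The reactant `N#[C:5]/[C:9](N)=[CH:1]\[OH:3]` carries an amino group and a cyano group on C9, and a hydroxyl group and a hydrogen on C1, with a double bond joining C9 and C1. The bonds that change in this step: a carbon-oxygen bond forms, a carbon-carbon bond breaks, a carbon-oxygen bond breaks and a carbon-carbon double bond becomes a triple bond; the members of its class, steps that start from one molecule, drawn from a public data set and recomputed here, share this pattern. The sorting looks at the changing bonds and at which of them share an atom, at nothing beyond in the molecule; the members hold up to 10 non-hydrogen atoms.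

The reactant is an enol. C5 is the carbon of the cyano group, bonded to C9, and O3 is the oxygen of the hydroxyl group, bonded to C1. As drawn, the cyano group and the hydroxyl group stand on the same side of the C9-C1 double bond, and O3 and C5 are three bonds apart. One new bond joins these two atoms: O3-C5 forms. In the same step C9-C5 breaks, C1-O3 breaks, and C9-C1 rises to a triple bond. At the saddle point the reacting atoms C1, O3, C5 and C9 form a ring of four atoms. One molecule gives two. In the alkyne `[CH:1]#[C:9]N`, the new triple bond joins C9, which bears the amino group, to C1, which bears the hydrogen. In `N#[C:5][OH:3]`, C5 now bears the hydroxyl group.

Both barriers count from the minimum at the reactant end of the path, at B3LYP-D3(BJ)/def2-SVP in the gas phase, with geometries and harmonic frequencies of that level; in this class one molecule passes through the saddle point. At absolute zero the vibrations still hold energy, the zero-point energy; its change up to the saddle point corrects the electronic barrier. A correction of -3.1 kcal/mol leads from this step's barrier of 85.6 kcal/mol in electronic energy to 82.5 kcal/mol with zero-point energy. -3.4 kcal/mol is the median correction over 78 of the class's steps, and -4.2 kcal/mol to -2.4 kcal/mol holds four in five of them; the step told here lies inside that range. With only the electronic barrier of a further step in hand: take off 3.4 kcal/mol, keep 1.0 kcal/mol as margin; at least four of five counted steps lay inside. The rule's answer for this step is 82.2 kcal/mol, the calculated barrier 82.5 kcal/mol; they part by 0.3 kcal/mol: inside the margin.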